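`C[n:9]1c(N)cc[cH:8]1`

Two bonds carry this step: C8-H8 breaks and N9-H8 forms. In `C[n:9]1c(N)cc[cH:8]1` the hydrogen H8 stands on ring carbon C8, which is bonded directly to the methyl-bearing ring nitrogen N9. The hydrogen passes from one atom to its neighbour. The product `C[NH+:9]1C(N)=CC=[C-:8]1` is drawn with a formal positive charge on N9, now bonded to four atoms, and a formal negative charge on C8, which keeps no hydrogen. The amino group on the other carbon next to N9 and the methyl group are drawn the same on both sides. At the saddle point the reacting atoms H8, C8 and N9 form a ring of three atoms.

The saddle point and the minima on either side of it were optimised at B3LYP-D3(BJ)/def2-SVP in the gas phase. The other levels considered here are single points on those geometries. A barrier quoted for this hydrogen shift is therefore always a barrier at a named level, and two questions are open. By how much does the number differ between the geometry's own level and each of the others? And how high is the barrier at each of them?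

A convention comes ahead of the energies: unless something else is named, an energy here is an electronic energy at B3LYP-D3(BJ)/def2-SVP in the gas phase, and a barrier is counted from the minimum at the reactant end of the path.

The shifts are taken in turn. For the M06-2X single points the calculation finds that going from B3LYP-D3(BJ)/def2-SVP to M06-2X/def2-TZVP//B3LYP-D3(BJ)/def2-SVP, in electronic energy in the gas phase, lowers the barrier, counted from the minimum at the reactant end of the path, by 2.3 kcal/mol. For the ωB97M-V single points, going from B3LYP-D3(BJ)/def2-SVP to ωB97M-V/def2-TZVP//B3LYP-D3(BJ)/def2-SVP, in electronic energy in the gas phase, lowers the barrier, counted from the minimum at the reactant end of the path, by 3.2 kcal/mol.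

What this case shows is limited to these three levels and this one saddle point. As for the barriers themselves, in the same order of levels, with the saddle point and the minima on both sides kept as optimised at B3LYP-D3(BJ)/def2-SVP, the barrier in electronic energy above the minimum at the reactant end of the path in the gas phase comes to 90.6 kcal/mol at B3LYP-D3(BJ)/def2-SVP, 88.3 kcal/mol at M06-2X/def2-TZVP and 87.4 kcal/mol at ωB97M-V/def2-TZVP.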